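`CC(=O)[C:2]1=[C:4]([NH2:3])[CH:5]1C`

One bond has to break in this step, C5-C4, and no new bond has to be made. The reactant `CC(=O)[C:2]1=[C:4]([NH2:3])[CH:5]1C` is a cyclopropene: C2, C4 and C5 make up the three-membered ring, with the double bond drawn between C2 and C4. C2 carries the acetyl group, C4 the amino group with N3, and C5 a methyl group and a hydrogen. In the product `CC(=O)/[C:2]([C-:4]=[NH2+:3])=[CH:5]/C` the ring is open. C5-C4 breaks, C5-C2 rises to a double bond, C2-C4 drops to a single bond, and C4-N3 rises to a double bond. As drawn, C4 then holds a formal negative charge and N3 a formal positive one, and C4 is left with two neighbours, C2 and N3. The whole change reads `CC(=O)[C:2]1=[C:4]([NH2:3])[CH:5]1C>>CC(=O)/[C:2]([C-:4]=[NH2+:3])=[CH:5]/C`. Three of the four labelled atoms form the ring at the transition state, and the bond to N3 lies outside it.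

The drawn structures leave several things open. How long is the ring bond, and what is its bond order, at the successive points of the path? Where on the path does the transition state lie? How high is the barrier? Does the ring opening pass through one stage or through several?

Two conventions are needed for what comes next. On the energies, barriers are counted from the minimum at the reactant end of the path; unless something else is named they are given in electronic energy, in the gas phase, at B3LYP-D3(BJ)/def2-SVP. On the electronic descriptors, by bond order is meant the Wiberg bond order in the IAO basis, by charge the IAO charge.

The place to look at the reactant end of the path is the ring bond opposite C2, the one joining the methyl-bearing carbon to the amino-bearing carbon. In the calculation, 2% into the stretch of the path in which the bonds change, the electronic energy at B3LYP-D3(BJ)/def2-SVP in the gas phase stands at 11.4 kcal/mol above the minimum at the reactant end of the path; C5-C4 is 1.60 Å long (bond order 0.91).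

The next thing to look at is the top of the profile and the state of the same bond there. According to the computed path, the transition state comes at 42% of the stretch of the path in which the bonds change. At that place, 42% into the stretch of the path in which the bonds change, the electronic energy at B3LYP-D3(BJ)/def2-SVP in the gas phase stands at 27.2 kcal/mol above the minimum at the reactant end of the path; C5-C4 is 1.97 Å long (bond order 0.52). As a marker for the breaking bond itself, C5-C4 is half changed at 44% of the stretch of the path in which the bonds change. On the character of the saddle point, judged by how far the bond changes have come, the transition state is central.

Beyond the top, the question is what remains of the contact between the two former ring atoms, and where the energy stands on the product side of the profile. The calculation finds that 77% into the stretch of the path in which the bonds change, the electronic energy at B3LYP-D3(BJ)/def2-SVP in the gas phase stands at 17.1 kcal/mol above the minimum at the reactant end of the path; C5-C4 is 2.24 Å long (bond order 0.16). As for the form of the profile, the path has a single stage.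

What this case shows is limited to the breaking bond: for the three bonds that only change their order, the path points discussed give neither lengths nor bond orders, and nothing is said about them beyond the drawn structures. The height of the climb remains to be stated. The path's own value is a 27.2 kcal/mol barrier in electronic energy above the minimum at the reactant end of the path at B3LYP-D3(BJ)/def2-SVP in the gas phase. A single-point evaluation on the same geometries yields a 27.9 kcal/mol barrier in electronic energy above the minimum at the reactant end of the path at ωB97M-V/def2-TZVP//B3LYP-D3(BJ)/def2-SVP in the gas phase.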